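`CO/[CH:8]=[CH:1]/[CH:4]=[CH:3]/C.O=C/[CH:9]=[CH:7]/Cl`

Six carbons make up the ring in which everything changes at the saddle point: C8, C1, C4 and C3 from the diene `C/C=C/C=C/OC`, C9 and C7 from the alkene `O=C/C=C/Cl`. With labels the whole step is `CO/[CH:8]=[CH:1]/[CH:4]=[CH:3]/C.O=C/[CH:9]=[CH:7]/Cl>>CO[C@H:8]1[CH:1]=[CH:4][C@@H:3](C)[C@@H:9](C=O)[C@@H:7]1Cl`. Reading the drawn structures: C3-C9 forms and C8-C7 forms. C4-C1 rises to a double bond. C3-C4 drops to a single bond, C1-C8 drops to a single bond, and C9-C7 drops to a single bond. C8 carries the methoxy group, C3 a methyl group, C9 the aldehyde group and C7 the chlorine. The diene reacts s-cis and the approach is endo. The product `CO[C@H]1C=C[C@@H](C)[C@@H](C=O)[C@@H]1Cl` is a cyclohexene with four stereocentres.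

Note to self on how the energies were obtained: the saddle point and the minima on both sides were optimised once, and each further level is a single point on those structures. Convention for these notes: the level is B3LYP-D3(BJ)/def2-SVP in the gas phase and the energies are given in electronic energy, unless something else is named; a barrier is counted from the separated molecules.

How high is the barrier at the geometry's own level? The saddle point sits at an 11.5 kcal/mol barrier in electronic energy above the separated molecules at B3LYP-D3(BJ)/def2-SVP in the gas phase. What do the same structures give with the dispersion term left out? In that basis the result is a 24.6 kcal/mol barrier in electronic energy above the separated molecules at B3LYP/def2-SVP//B3LYP-D3(BJ)/def2-SVP in the gas phase. With the other basis set the calculation finds a 24.5 kcal/mol barrier in electronic energy above the separated molecules at B3LYP/6-31G(d)//B3LYP-D3(BJ)/def2-SVP in the gas phase. Next level in line, and here I get a 9.6 kcal/mol barrier in electronic energy above the separated molecules at PBE0-D3(BJ)/def2-SVP//B3LYP-D3(BJ)/def2-SVP in the gas phase. The remaining level yields a 17.9 kcal/mol barrier in electronic energy above the separated molecules at ωB97X-D/6-311+G(d,p)//B3LYP-D3(BJ)/def2-SVP in the gas phase.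

Reaction energies, same order. The geometry's own level has a reaction energy of -36.6 kcal/mol in electronic energy between the separate, relaxed molecules of the two sides at B3LYP-D3(BJ)/def2-SVP in the gas phase. Then come a reaction energy of -24.1 kcal/mol in electronic energy between the separate, relaxed molecules of the two sides at B3LYP/def2-SVP//B3LYP-D3(BJ)/def2-SVP in the gas phase and a reaction energy of -24.4 kcal/mol in electronic energy between the separate, relaxed molecules of the two sides at B3LYP/6-31G(d)//B3LYP-D3(BJ)/def2-SVP in the gas phase. After these stand a reaction energy of -45.2 kcal/mol in electronic energy between the separate, relaxed molecules of the two sides at PBE0-D3(BJ)/def2-SVP//B3LYP-D3(BJ)/def2-SVP in the gas phase and a reaction energy of -39.9 kcal/mol in electronic energy between the separate, relaxed molecules of the two sides at ωB97X-D/6-311+G(d,p)//B3LYP-D3(BJ)/def2-SVP in the gas phase.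

Now the shifts against the geometry's own level. What does the dispersion term do by itself? Here, at B3LYP-D3(BJ)/def2-SVP, in electronic energy, the D3(BJ) dispersion term lowers the barrier, counted from the separated molecules, by 13.1 kcal/mol. Level by level, going from B3LYP-D3(BJ)/def2-SVP to B3LYP/6-31G(d)//B3LYP-D3(BJ)/def2-SVP, in electronic energy in the gas phase, raises the barrier, counted from the separated molecules, by 12.9 kcal/mol. Likewise, going from B3LYP-D3(BJ)/def2-SVP to PBE0-D3(BJ)/def2-SVP//B3LYP-D3(BJ)/def2-SVP, in electronic energy in the gas phase, lowers the barrier, counted from the separated molecules, by 1.9 kcal/mol. And finally, going from B3LYP-D3(BJ)/def2-SVP to ωB97X-D/6-311+G(d,p)//B3LYP-D3(BJ)/def2-SVP, in electronic energy in the gas phase, raises the barrier, counted from the separated molecules, by 6.4 kcal/mol.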